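Take the first partner, `C=C/[CH:7]=[N+:3](/C)[O-:6]`. A vinyl group sits on C7, a methyl group sits on N3, and O6 is the formally negative end, bonded to the formally positive N3. The second partner, `FC(F)(F)C[C:5]#[CH:4]`, has a terminal alkyne: C4 carries a hydrogen, and C5 carries a methylene that leads on to the trifluoromethyl group.

Which atoms of the two molecules are joined? The drawn step says it: `C=C/[CH:7]=[N+:3](/C)[O-:6].FC(F)(F)C[C:5]#[CH:4]>>C=C[C@H:7]1[N:3](C)[O:6][C:5](CC(F)(F)F)=[CH:4]1`. C7-C4 forms and O6-C5 forms, so a ring closes through C7, N3, O6, C5 and C4. The product has this ring of five members, with the vinyl group still on C7 and the trifluoroethyl chain on C5. C7-N3 drops to a single bond, and C4-C5 drops from a triple to a double bond.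

The step drawn here, read from left to right, is a 1,3-dipolar cycloaddition of a nitrone to an alkyne.

Where is the saddle point, and at which level was it found? At the saddle point the reacting atoms form a ring of five atoms. That structure and the minima on both sides were optimised at B3LYP-D3(BJ)/def2-SVP, and each of the other three levels is a single point on those structures. Two questions are open. What does going from the geometry's own level to each of the others do to the barrier? And how high is the barrier at each level?

The setting, unless another is named: electronic energy, B3LYP-D3(BJ)/def2-SVP, the gas phase, with a barrier measured from the separated molecules.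

Start with the level that keeps the basis set of the geometry's level: in electronic energy in the gas phase, the change from B3LYP-D3(BJ)/def2-SVP to PBE0-D3(BJ)/def2-SVP//B3LYP-D3(BJ)/def2-SVP lowers the barrier, counted from the separated molecules, by 1.6 kcal/mol. Next stands a level with another functional and another basis set: in electronic energy in the gas phase, the change from B3LYP-D3(BJ)/def2-SVP to M06-2X/def2-TZVP//B3LYP-D3(BJ)/def2-SVP raises the barrier, counted from the separated molecules, by 5.1 kcal/mol. The remaining level brings a further functional and basis set: in electronic energy in the gas phase, the change from B3LYP-D3(BJ)/def2-SVP to ωB97X-D/6-311+G(d,p)//B3LYP-D3(BJ)/def2-SVP raises the barrier, counted from the separated molecules, by 4.8 kcal/mol.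

Now the barriers themselves, in the same order. The geometry's own level comes with a barrier of 9.1 kcal/mol at B3LYP-D3(BJ)/def2-SVP in the gas phase, in electronic energy, above the separated molecules. Beside it stands a barrier of 7.5 kcal/mol at PBE0-D3(BJ)/def2-SVP//B3LYP-D3(BJ)/def2-SVP in the gas phase, in electronic energy, above the separated molecules. Then comes a barrier of 14.2 kcal/mol at M06-2X/def2-TZVP//B3LYP-D3(BJ)/def2-SVP in the gas phase, in electronic energy, above the separated molecules. The calculation ends this series with a barrier of 13.9 kcal/mol at ωB97X-D/6-311+G(d,p)//B3LYP-D3(BJ)/def2-SVP in the gas phase, in electronic energy, above the separated molecules.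

What energy separates the two starting molecules from the ring product? The geometry's own level assigns the step a reaction energy of -44.1 kcal/mol at B3LYP-D3(BJ)/def2-SVP in the gas phase, in electronic energy, between the separate, relaxed molecules of the two sides. The next entry is a reaction energy of -51.4 kcal/mol at PBE0-D3(BJ)/def2-SVP//B3LYP-D3(BJ)/def2-SVP in the gas phase, in electronic energy, between the separate, relaxed molecules of the two sides. After it comes a reaction energy of -43.7 kcal/mol at M06-2X/def2-TZVP//B3LYP-D3(BJ)/def2-SVP in the gas phase, in electronic energy, between the separate, relaxed molecules of the two sides. The series closes with a reaction energy of -44.9 kcal/mol at ωB97X-D/6-311+G(d,p)//B3LYP-D3(BJ)/def2-SVP in the gas phase, in electronic energy, between the separate, relaxed molecules of the two sides.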